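Look at what sits on the reacting atoms as you read the drawing: `C[Si:2](C)(C)[C:7](C1CC1)=[O:4]>>C[Si:2](C)(C)[O:4][C:7]C1CC1`. As drawn, from left to right, this step is a 1,2-shift of silicon from carbon to oxygen in an acylsilane. What do you find on the left? Silicon Si2 carries three methyl groups and is bonded to the carbonyl carbon C7. C7 also bears a cyclopropyl group and is doubly bonded to O4. The cyclopropyl group is a ring of three carbons. Which bonds change? Si2-C7 breaks, Si2-O4 forms, and C7-O4 drops to a single bond. And what do you have on the right? O4 carries two single bonds, one to Si2 and one to C7. C7 carries two bonds in all, one to O4 and one to the cyclopropyl group, and it bears no hydrogen. Every barrier here is an electronic energy at B3LYP-D3(BJ)/def2-SVP; nothing was optimised in a solvent model: the gas-phase geometries are kept, and the energy in such a model is computed on them as they are; as its zero a barrier has the reactant at its lowest located minimum. For this step a barrier of 35.2 kcal/mol in the gas phase stands beside one of 35.9 kcal/mol in a conductor-like polarizable continuum model of toluene: the change of medium shifts the barrier by +0.7 kcal/mol. In the class as counted, 105 steps, the median shift of the barrier is +0.5 kcal/mol; eight of ten lie between +0.1 kcal/mol and +0.9 kcal/mol; this step is one of the counted; it lies within that span. Should a further step of the class come up, its barrier in the gas phase plus 0.5 kcal/mol stands for the one in the conductor-like model of toluene, in most cases within 0.4 kcal/mol, the span's greatest distance from the median; such a margin leaves the continuum model's own error aside; at 0.4 kcal/mol the margin is over half of the median's 0.5 kcal/mol: the rule says which way the barrier shifts rather than how far. Worked through for this step, 35.2 kcal/mol plus 0.5 kcal/mol equals 35.7 kcal/mol; in the conductor-like model of toluene the calculation finds 35.9 kcal/mol, a distance of 0.2 kcal/mol, inside the margin; without the 0.5 kcal/mol of the rule the gap is 0.7 kcal/mol.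

How often such an estimate holds was counted on some computed cases of the class; for further cases it may hold less often.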